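`C[C:3]1=[C:4](c2cccc(C#N)c2)[CH2:6]S[CH2:7]1`

What sits on the reacting atoms? The reactant has a five-membered ring of sulfur, C6, C4, C3 and C7. C6 and C7 are the two ring carbons bonded to sulfur, and they carry H6 and H7. C4 stands next to C6 and bears the cyanophenyl group. C3 stands next to C7 and bears the methyl group. C3 and C4 share the ring's double bond.

The step as drawn is `C[C:3]1=[C:4](c2cccc(C#N)c2)[CH2:6]S[CH2:7]1>>C[c:3]1[c:4](-c2cccc(C#N)c2)[cH:6]s[cH:7]1.[H][H]`. As drawn, from left to right, this step is a loss of dihydrogen from a five-membered ring (a 1,4-elimination across the ring). The bonds H6-C6 and C7-H7 break, and H6-H7 forms.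

What should this cost? The forecaster reasoned that two strong carbon-hydrogen bonds must be substantially broken before the hydrogen-hydrogen bond and the aromatic stabilisation develop. It thought the sulfur lone pairs would weaken the adjacent carbon-hydrogen bonds, and it thought the flexible ring would let H6 and H7 approach each other. The methyl and cyanophenyl groups were thought to be spectators. For the balance of the step, the forecaster reasoned that the new carbon-carbon pi bond and the aromatic stabilisation of the ring would roughly pay for the bonds exchanged. It expected the electronic balance to end on the downhill side.

How high is the climb? Energies are given in electronic energy at ωB97M-V/def2-TZVP//B3LYP-D3(BJ)/def2-SVP in the gas phase and a barrier is counted from the reactant at its lowest located minimum, unless something else is named. The climb to the saddle point comes out as a barrier of 62.8 kcal/mol in electronic energy above the reactant at its lowest located minimum at ωB97M-V/def2-TZVP//B3LYP-D3(BJ)/def2-SVP in the gas phase. The blind forecast of 42.0 kcal/mol for the barrier in electronic energy above the reactant at its lowest located minimum at ωB97M-V/def2-TZVP//B3LYP-D3(BJ)/def2-SVP in the gas phase came out 20.8 kcal/mol too low.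

What does the kind of energy do to that number? With the vibrational zero point included, the calculation has a barrier of 58.0 kcal/mol in electronic energy with zero-point energy above the reactant at its lowest located minimum at ωB97M-V/def2-TZVP//B3LYP-D3(BJ)/def2-SVP in the gas phase. Enthalpy brings a barrier of 57.5 kcal/mol in enthalpy above the reactant at its lowest located minimum at ωB97M-V/def2-TZVP//B3LYP-D3(BJ)/def2-SVP in the gas phase. Next comes a barrier of 58.9 kcal/mol in free energy (harmonic, 1 atm) above the reactant at its lowest located minimum at ωB97M-V/def2-TZVP//B3LYP-D3(BJ)/def2-SVP in the gas phase. The treatment of low modes gives a barrier of 58.6 kcal/mol in free energy (low modes after Grimme, 1 atm) above the reactant at its lowest located minimum at ωB97M-V/def2-TZVP//B3LYP-D3(BJ)/def2-SVP in the gas phase.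

The standard state of a free energy for dissolved species is the reference concentration at which each species is counted, a matter of convention. On that footing the harmonic treatment gives a barrier of 58.9 kcal/mol in free energy (harmonic, 1 M) above the reactant at its lowest located minimum at ωB97M-V/def2-TZVP//B3LYP-D3(BJ)/def2-SVP in the gas phase. The low-mode treatment gives a barrier of 58.6 kcal/mol in free energy (low modes after Grimme, 1 M) above the reactant at its lowest located minimum at ωB97M-V/def2-TZVP//B3LYP-D3(BJ)/def2-SVP in the gas phase.

What does the level of theory do? On the geometries optimised at B3LYP-D3(BJ)/def2-SVP, the saddle point's and those of the minima on both sides, the barrier in electronic energy above the reactant at its lowest located minimum in the gas phase comes to 59.3 kcal/mol at B3LYP-D3(BJ)/def2-SVP, 66.8 kcal/mol at M06-2X/6-31G(d), 58.7 kcal/mol at PBE0-D3(BJ)/def2-TZVP, 64.5 kcal/mol at ωB97X-D/def2-TZVP and 62.8 kcal/mol at ωB97M-V/def2-TZVP. Each level can also be read against the one that made the geometries. With B3LYP-D3(BJ)/def2-SVP as the reference, M06-2X/6-31G(d)//B3LYP-D3(BJ)/def2-SVP gives a barrier, counted from the reactant at its lowest located minimum, that is 7.5 kcal/mol higher, in electronic energy in the gas phase. Next, with B3LYP-D3(BJ)/def2-SVP as the reference, ωB97X-D/def2-TZVP//B3LYP-D3(BJ)/def2-SVP gives a barrier, counted from the reactant at its lowest located minimum, that is 5.2 kcal/mol higher, in electronic energy in the gas phase. And last, with B3LYP-D3(BJ)/def2-SVP as the reference, PBE0-D3(BJ)/def2-TZVP//B3LYP-D3(BJ)/def2-SVP moves the barrier, counted from the reactant at its lowest located minimum, by no more than 0.6 kcal/mol, in electronic energy in the gas phase: the two values count as about the same.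

Where does the step lead? The path ends with a 15.0 kcal/mol reaction energy in electronic energy between the minima at the two ends of the path at ωB97M-V/def2-TZVP//B3LYP-D3(BJ)/def2-SVP in the gas phase. The geometry's own level has a 14.6 kcal/mol reaction energy in electronic energy between the minima at the two ends of the path at B3LYP-D3(BJ)/def2-SVP in the gas phase. The separated products give a 16.4 kcal/mol reaction energy in electronic energy between the separate, relaxed molecules of the two sides at ωB97M-V/def2-TZVP//B3LYP-D3(BJ)/def2-SVP in the gas phase. The blind forecast of -8.0 kcal/mol for the reaction energy in electronic energy between the separate, relaxed molecules of the two sides at ωB97M-V/def2-TZVP//B3LYP-D3(BJ)/def2-SVP in the gas phase came out 24.4 kcal/mol too low.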